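As drawn, `CC(=O)[C:8](=[CH2:7])[CH2:4][O:9][S@:2](C)=O>>CC(=O)[C:8]([CH2:7][S@@:2](C)(=O)=[O:9])=[CH2:4]`, C8 carries an acetyl group and stands between two methylene carbons, the terminal C7 and C4. C4 is bonded to O9, and O9 to S2, which also bears a methyl group and a doubly bonded oxygen. The step drawn here, read from left to right, is a [2,3] rearrangement of an allyl sulfinate to an allyl sulfone. Reading the two sides against each other, C7-S2 forms and C4-O9 breaks. In the drawing, C7-C8 drops to a single bond, C8-C4 rises to a double bond, and O9-S2 rises to a double bond. At the transition state the reacting atoms form a ring of five atoms.

By bond order is meant the Wiberg bond order in the IAO basis, by charge the IAO charge, at B3LYP-D3(BJ)/def2-SVP. With these measures in hand, three questions are open. How long are the two reacting bonds at the saddle point, how far has each come, and where between reactant and product does that structure lie?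

The optimised saddle point has lengths of 2.42 Å for C7-S2 and 1.95 Å for C4-O9 at the transition state. The reference values at the two ends of the path are a C4-O9 distance of 1.44 Å at the reactant end of the path and a C7-S2 distance of 1.86 Å at the product end of the path. The same structure carries a C7-S2 bond order of 0.30 at the transition state and a C4-O9 bond order of 0.44. C7-S2 has made 40% of its change in bond order, and C4-O9 has made 53% of its change in bond order. On average the two forming and breaking bonds stand at 47% of their change in bond order, and this is a central transition state. Around the framework of the ring, the calculation has a C8-C4 bond order of 1.35 at the transition state, an O9-S2 bond order of 0.97 and a C7-C8 bond order of 1.41.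

Which atoms of the ring change their share of electrons on the way to this point? On the sulfur side the calculation sets a charge of 1.23 e on S2 at the reactant end of the path beside a charge of 1.47 e on S2 at the transition state. On the oxygen side it sets a charge of -0.58 e on O9 at the reactant end of the path beside a charge of -0.73 e on O9 at the transition state. Is there any intermediate along the way between the two drawn structures? The path runs in one stage.

How high is the climb, and where does the step end? What follows is electronic energy at B3LYP-D3(BJ)/def2-TZVP on geometries from B3LYP-D3(BJ)/def2-SVP in the gas phase, with each barrier counted from the reactant at its lowest located minimum, wherever nothing else is named. The step has a barrier that comes to 25.5 kcal/mol above the reactant at its lowest located minimum, in electronic energy at B3LYP-D3(BJ)/def2-TZVP//B3LYP-D3(BJ)/def2-SVP in the gas phase. It ends with a reaction energy that comes to -13.7 kcal/mol between the reactant and the product, each at its lowest located minimum, in electronic energy at B3LYP-D3(BJ)/def2-TZVP//B3LYP-D3(BJ)/def2-SVP in the gas phase.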